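Which bonds have to be made, and which have to give up bond order, on the way through `C[C:4](Cl)=[C:3]=O.COC(C)=[C:2]=[O:1]>>CO/C(C)=[C:2]1/[C@:4](C)(Cl)[C:3](=O)[O:1]1`? The step drawn here, read from left to right, is a [2+2] cycloaddition of two ketenes to a 4-alkylidene beta-lactone (the diketene type). Two bonds form here: C4-C2 forms, and C3-O1 forms. No bond breaks outright. What gives way, then? C4-C3 drops to a single bond, and C2-O1 drops to a single bond.

Take the partners one at a time. The ketene `C[C:4](Cl)=[C:3]=O` brings its C4-C3 double bond to the step. C4 is the end carbon of that ketene, and it bears a chlorine and a methyl group. C3 is the central carbon, and its other double bond goes to an unlabelled oxygen. That oxygen stays on C3 as the carbonyl oxygen of the product.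

The ketene `COC(C)=[C:2]=[O:1]` brings its C2-O1 double bond. C2 is the central carbon of this partner, and O1 is its ketene oxygen. Next to C2 stands an unlabelled carbon that bears a methoxy group and a methyl group. The double bond between that carbon and C2 stands in the reactant and in the product alike.

Now, what does each reacting atom hold at the end? Look at `CO/C(C)=[C:2]1/[C@:4](C)(Cl)[C:3](=O)[O:1]1`. C4 has four single bonds, to the chlorine, to the methyl group, to C2 and to C3, and it is a stereocentre as drawn. C3 holds C4, O1 and the carbonyl oxygen. C2 holds C4, O1 and the unlabelled carbon with its methoxy and methyl groups, which is the alkylidene part of the product. O1 has single bonds to C2 and to C3.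

The product has a four-membered ring. Walk round that ring and you pass C2, C4, C3 and O1, and then you are back at C2. The chlorine, the methoxy group and the two methyl groups keep their own bonds throughout, and you find them in the product on the carbons that bore them in the reactants.

Energies are electronic, at B3LYP-D3(BJ)/def2-SVP in the gas phase, counted from the complex of the two partners; how far a bond has come means the share made of its change in Wiberg bond order between the path's two ends. 19.7 kcal/mol is the barrier, -40.7 kcal/mol the reaction energy. The saddle point has C4-C2 at 1.97 Å (bond order 0.42) and C3-O1 at 2.45 Å (bond order 0.10). At the saddle point the two forming bonds have come 26% of their way on the mean; its class, 251 steps computed alike, has a median of 33%, with eight of ten from 26% to 44%: this step lies at the lower edge of that span. Up to a reaction energy of -30.8 kcal/mol, their median, these steps make up the more downhill half, with saddle points at a median of 28%; the other half at 39%: in this class the bonds have come less far at the saddle points of the more downhill steps; this step is of the more downhill half. Its class beside two others computed alike, in the order of their median reaction energies; each gives that median and the median of how far the bonds have come at the saddle points: 65 steps of the kind a loss of carbon dioxide from a dioxazolone to an isocyanate (the Lossen type): -46.0 kcal/mol, 45%; this step's own class, 251 steps: -30.8 kcal/mol, 33%; 71 steps of the kind a 1,3-dipolar cycloaddition of nitrous oxide to an alkene: +0.9 kcal/mol, 42%. Over the steps of this step's class the bond in C4-C2's place is the further along at the saddle point in 97 of every 100, the one in C3-O1's place in 0; in 3 the two are level or no call can be made; in this step C4-C2 is the further along. At the more reliable ωB97M-V/def2-TZVP the median reaction energy for the 1,3-dipolar cycloaddition of nitrous oxide to an alkene would be about -5 kcal/mol in place of +0.9 kcal/mol, so over half of the steps counted for it are downhill, not uphill.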